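A: The forecaster's first thought was that a methylene carbon would hop from one carbon to the next while a proton crosses alongside it. Here is the reactant, `CN1[C:2](=[O:5])N[C:4](O)([OH:6])[CH2:8]1`, and here the product, `CN1[C:2](N[C:4](O)=[O:6])([OH:5])[CH2:8]1`.

B: Let me read the drawing. C8 is joined to C4, and C4 carries two hydroxyl groups. C2 is the carbonyl carbon between the two nitrogens. What has to change?

A: C4-C8 breaks and C8-C2 forms. O6-H6 breaks and O5-H6 forms. In the product C8, C2 and the methylated nitrogen make a three-membered ring, and C4 ends as the carbon of a carbamic acid group.

B: And the forecaster's mechanism?

A: The forecaster pictured the oxygen O6 giving up its proton and pushing the migrating carbon toward C2. It reasoned that O5 would take up the proton.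

B: What did that imply for the cost?

A: The forecaster argued that a migration tied to a proton transfer through a cyclic arrangement would force a tight saddle point. It thought that closing a three-membered ring at an acute angle would add to the cost. A large barrier was therefore expected.

B: And the place of the saddle point on the path?

A: The forecaster judged that the product would lie above the reactant, and it inferred that the transition state should look like the product. The carbon-carbon bond that breaks was expected to be stretched beyond a normal single bond but not yet severed. The proton was expected to be in transit, leaning toward the receiving oxygen.

B: Then let us go to the geometry. Which atoms take part at the saddle point?

A: The reacting atoms form a ring of six atoms. Begin with the migrating carbon. The optimised reactant shows a C4-C8 distance of 1.55 Å at the reactant end of the path, and at the saddle point there is a C4-C8 distance of 2.52 Å at the transition state.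

B: So how does that length compare?

A: The forecast of 2.15 Å for C4-C8 came out 0.37 Å too short.

B: Where is C8 with respect to its new partner?

A: The structure has a C8-C2 distance of 1.91 Å, to be set beside a C8-C2 distance of 1.50 Å at the product end of the path.

B: Now the proton.

A: It starts with an O6-H6 distance of 0.97 Å at the reactant end of the path, and the saddle point has an O6-H6 distance of 1.03 Å at the transition state. On the proton's old bond, the forecast of 1.25 Å for O6-H6 came out 0.22 Å too long.

B: And the distance to the receiving oxygen?

A: The calculation finds an O5-H6 distance of 1.63 Å.

B: Lengths are one measure. What do the bond orders say about how far each bond has come?

A: A word on definitions: the bond orders are of Wiberg's kind, in the IAO basis and the charges are IAO charges, at B3LYP-D3(BJ)/def2-SVP. For the carbon skeleton, C4-C8 has covered 80% of the way to its product bond order at the transition state, and C8-C2 has covered 41% of the way to its product bond order.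

B: The two bonds to H6?

A: O6-H6 has covered 22% of the way to its product bond order, and O5-H6 has covered 20% of the way to its product bond order. As for the sequence, along the path C4-C8 changes before O6-H6.

B: Does charge collect on the carbon that is between partners?

A: The analysis assigns C8 with a charge of -0.16 e at the reactant end of the path and C8 with a charge of -0.42 e at the transition state.

B: What about the four bonds as a whole?

A: On average the four forming and breaking bonds stand at 41% of their change in bond order. Regarding the position of the saddle point, the blind forecast that the transition state would be late does not hold: the saddle point is central.

B: Which motion carries the system over the top?

A: The vibrational analysis yields a single imaginary frequency of 520i cm-1. In it, O5-H6 makes up 40% of the stretching of the four forming and breaking bonds in the imaginary mode, and C8-C2 makes up 37% of the stretching of the four forming and breaking bonds in the imaginary mode.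

B: That leaves the energies. State the convention.

A: Here energies are given in electronic energy at M06-2X/def2-TZVP//B3LYP-D3(BJ)/def2-SVP in the gas phase, unless something else is named, and a barrier is counted from the minimum at the reactant end of the path. Between the two ends the calculation gives a 24.4 kcal/mol reaction energy in electronic energy between the minima at the two ends of the path at M06-2X/def2-TZVP//B3LYP-D3(BJ)/def2-SVP in the gas phase.

B: And the height of the saddle point?

A: The step has a barrier in electronic energy above the minimum at the reactant end of the path at M06-2X/def2-TZVP//B3LYP-D3(BJ)/def2-SVP in the gas phase that comes to 90.7 kcal/mol. The blind forecast of 55.0 kcal/mol for the barrier in electronic energy above the minimum at the reactant end of the path at M06-2X/def2-TZVP//B3LYP-D3(BJ)/def2-SVP in the gas phase came out 35.7 kcal/mol too low.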